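What does swapping the isopropoxy group for a methoxycarbonyloxy group do to the loss of dinitrogen from this six-membered ring?

Let us begin with what the drawings show. The isopropoxy member is `CC(C)O[C:8]1=[CH:5][CH2:7][N:1]=[N:2][C@@H:9]1C`, and the methoxycarbonyloxy member is `COC(=O)O[C:8]1=[CH:5][CH2:7][N:1]=[N:2][C@H:9]1C`. In each, C9 carries a methyl group, C7 is a ring methylene, and the varied group sits on C8. C8 has no bond to nitrogen. It stands next to C9, whose bond to N2 breaks. In the step, C7-N1 and C9-N2 break and N1 and N2 leave as dinitrogen. C8-C9 and C7-C5 rise to double bonds, N1-N2 rises to a triple bond, and C5-C8 drops to a single bond.

Now think about what the oxygen on C8 might do. The forecaster reasoned that an oxygen lone pair on C8 would push into the developing C8-C9 double bond. It thought the ether oxygen of the isopropoxy group would have its lone pairs available for this. It reasoned that the lone pair of the carbonate oxygen would already be delocalized toward the carbonyl and would be a weaker donor toward C8. The forecaster concluded that the isopropoxy member would have the lower barrier, and it guessed a size for the gap between the two.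

What follows is electronic energy at ωB97M-V/def2-TZVP on geometries from B3LYP-D3(BJ)/def2-SVP in the gas phase wherever nothing else is named, with each barrier counted from the reactant at its lowest located minimum. The blind forecast that the isopropoxy member would have the lower barrier does not hold: the barrier in electronic energy above the reactant at its lowest located minimum at ωB97M-V/def2-TZVP//B3LYP-D3(BJ)/def2-SVP in the gas phase for the isopropoxy member, 19.0 kcal/mol, is higher than that for the methoxycarbonyloxy member, 15.8 kcal/mol. On the size of the gap, the blind forecast of 1.5 kcal/mol for the gap by which the isopropoxy member would lie below the other, both barriers taken in electronic energy above the reactant at its lowest located minimum at ωB97M-V/def2-TZVP//B3LYP-D3(BJ)/def2-SVP in the gas phase, came out 4.7 kcal/mol too large. Going from the methoxycarbonyloxy member to the isopropoxy member, the barrier in electronic energy above the reactant at its lowest located minimum at ωB97M-V/def2-TZVP//B3LYP-D3(BJ)/def2-SVP in the gas phase of the isopropoxy member lies 3.2 kcal/mol above that of the methoxycarbonyloxy member.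

Now look at the two transition states. Bond orders are Wiberg bond orders in the IAO basis, at B3LYP-D3(BJ)/def2-SVP. C9 stands next to the varied group. The bond to ask about next is C9-N2. C9-N2 at the transition state of the isopropoxy member, 1.89 Å, is longer than that bond at the transition state of the methoxycarbonyloxy member, 1.85 Å. Turning to C7-N1 and the two breaking bonds as a pair, the two members are about the same in the C7-N1 distance, the mean share of their change in bond order that the two breaking bonds have made and the synchronicity, all at the transition state.

Next, take each member by itself. Within the isopropoxy member, C7-N1 at the transition state of the isopropoxy member, 1.85 Å, is shorter than C9-N2, 1.89 Å, and C9-N2 and C7-N1 are about equally far along at the transition state of the isopropoxy member. Within the methoxycarbonyloxy member, C7-N1 at the transition state of the methoxycarbonyloxy member, 1.88 Å, and C9-N2, 1.85 Å, are about the same, and C7-N1 and C9-N2 are about equally far along at the transition state of the methoxycarbonyloxy member. As for where the saddle point sits on the path, the transition state is central in both members.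

The step ends in an open diene and dinitrogen, and there the reaction energy in electronic energy between the separate, relaxed molecules of the two sides at ωB97M-V/def2-TZVP//B3LYP-D3(BJ)/def2-SVP in the gas phase for the methoxycarbonyloxy member, -35.2 kcal/mol, is lower than that for the isopropoxy member, -34.0 kcal/mol. Back at the two barriers, the barrier in electronic energy above the reactant at its lowest located minimum at B3LYP-D3(BJ)/def2-SVP in the gas phase for the methoxycarbonyloxy member, 11.9 kcal/mol, is lower than that for the isopropoxy member, 14.8 kcal/mol.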